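`C[C:3]#[CH:1].C1CCC([S:7][OH:6])C1>>C[C:3](=[CH2:1])[S@:7](C1CCCC1)=[O:6]` and `C[C:3]#[CH:1].CC(C)(C)[S:7][OH:6]>>CC(C)(C)[S@:7]([C:3](C)=[CH2:1])=[O:6]`.

Taken from left to right as drawn, the one reaction is a syn addition of a sulfenic acid to an alkyne over five centres, giving the vinyl sulfoxide and so is the other.

Same in both: the left-hand side holds one alkyne, with C1 as its terminal carbon, C3 as the inner carbon bearing a methyl group, and a triple bond between them. Its partner on the left is a sulfenic acid, where S7 carries O6 and O6 carries H6. On the right of each stands one molecule, the vinyl sulfoxide: C3 bears S7 as well as its methyl group, C1 is a methylene end, and S7 carries O6, C3 and its group. Bonds new on the right, for both reactions: C1-H6 forms and C3-S7 forms. O6-H6 breaks, with H6 bonded to O6 on the left and to C1 on the right. C1-C3 is drawn triple on the left and double on the right, and the sulfur-oxygen bond is drawn single on the left and double on the right. The one group that differs is the one on S7. In the cyclopentyl member it is a five-membered carbon ring, joined through one ring carbon; in the tert-butyl member it is a tert-butyl group, joined through its central carbon, which carries three methyl groups. On both sides of each reaction that group stands directly on S7, one of the atoms whose bonds change.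

Two reaction energies within 1.0 kcal/mol of each other are too close to call; otherwise the more negative one is named as the lower; both reaction energies are defined alike: the difference between the separate, relaxed molecules of the two sides, with the left-hand side subtracted; the level B3LYP-D3(BJ)/def2-SVP and electronic energy are common to the four reaction energies; the structures of reactants and products were optimised once, in the gas phase, and both media use them. The reaction energies in the gas phase are -27.5 kcal/mol (the cyclopentyl member) and -25.6 kcal/mol (the tert-butyl member): a difference of 1.9 kcal/mol, and the cyclopentyl member lies lower. The cyclopentyl member's reaction energy in a conductor-like polarizable continuum model of toluene amounts to -26.8 kcal/mol, the tert-butyl member's to -24.8 kcal/mol: a difference of 2.0 kcal/mol, and the cyclopentyl member lies lower. The difference, the tert-butyl member's reaction energy less the cyclopentyl member's, is what a formal exchange would cost or give: the tert-butyl member's reaction forwards together with the cyclopentyl member's backwards. As the medium changes, the cyclopentyl member's reaction energy shifts by +0.7 kcal/mol, the tert-butyl member's by +0.8 kcal/mol: the difference goes from +1.9 kcal/mol to +2.0 kcal/mol, a change of 0.1 kcal/mol. From 172 reactions of this class 217 pairs were formed and counted: the median sizes are 0.5 kcal/mol for the shift of a reaction energy and 0.3 kcal/mol for the change of a difference; in eight pairs out of ten the change stays at 0.5 kcal/mol or less; 144 pairs can be ranked in the gas phase, and in the conductor-like model of toluene the ranking is unchanged in 137, reversed in none and lost, as too close, in 7; that count includes this pair. Looking ahead to the next pair of this class, carry the difference in the gas phase over unchanged; eight times out of ten the difference in the conductor-like model of toluene lies within 0.5 kcal/mol of that; the ranking is kept in 137 of 144 ranked pairs; one reaction energy alone shifts by 0.5 kcal/mol in the median, more than the 0.3 kcal/mol of a difference but short of double; what is measured is the change of medium, not the error of the continuum model. In this pair the difference changes by 0.1 kcal/mol, within the rule's 0.5 kcal/mol; in the gas phase as in the conductor-like model of toluene, the lower reaction energy belongs to the cyclopentyl member.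

How often such an estimate holds was counted on some computed cases of the class; for further cases it may hold less often.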